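`CC(C)(C)/[CH:6]=[CH:3]\[CH2:1][N:4]=[N+:2]=[N-:9]`

What does replacing the tert-butyl group on C6 of `CC(C)(C)/[CH:6]=[CH:3]\[CH2:1][N:4]=[N+:2]=[N-:9]` by a 3-methoxyphenyl group, as in `COc1cccc(/[CH:6]=[CH:3]\[CH2:1][N:4]=[N+:2]=[N-:9])c1`, do to the barrier and the transition state of this rearrangement?

The bond N9-C6 has to form and the bond N4-C1 has to break, in the same step. Along the carbon chain, C1-C3 rises to a double bond and C3-C6 drops to a single bond. In both reactants C1 carries N4, C3 stands between C1 and C6, and N2 links N4 to the outer nitrogen N9. The group that varies sits directly on C6, an atom that gains a bond; nothing else differs between the two molecules.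

Three questions are open. How high is the barrier in each member? Is the change felt at the bond that forms on C6, at the bond that breaks on C1, or at both? Where does each step end?

For the energies, the level here is ωB97M-V/def2-TZVP//B3LYP-D3(BJ)/def2-SVP in the gas phase and the kind of energy electronic energy, save where another is named; a barrier is measured from the reactant at its lowest located minimum. In the calculation, from the tert-butyl member to the 3-methoxyphenyl member the barrier in electronic energy above the reactant at its lowest located minimum at ωB97M-V/def2-TZVP//B3LYP-D3(BJ)/def2-SVP in the gas phase goes up by 2.6 kcal/mol, from 26.4 kcal/mol to 29.0 kcal/mol.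

Now the two transition states, where the charges are IAO charges and the bond orders are of Wiberg's kind, in the IAO basis, at B3LYP-D3(BJ)/def2-SVP. The search starts at C6, the carbon that bears the group. How long is N9-C6 in each member, and what charges sit on the reacting atoms? The two members are about the same in the N9-C6 distance, the charge on N9, the charge on N4, the charge on C1 and the charge on C6, all at the transition state.

Next comes N4-C1, the bond that breaks at the other end of the carbon chain. How long is it in each member? N4-C1 at the transition state of the 3-methoxyphenyl member, 2.18 Å, is longer than that bond at the transition state of the tert-butyl member, 2.10 Å.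

Within each member, the two reacting bonds can then be set side by side. For the tert-butyl group, N9-C6 at the transition state of the tert-butyl member, 2.15 Å, is longer than N4-C1, 2.10 Å. In the optimised structure, at the transition state of the tert-butyl member, N4-C1 is further along than N9-C6. Turning to the 3-methoxyphenyl group, N9-C6 at the transition state of the 3-methoxyphenyl member, 2.16 Å, and N4-C1, 2.18 Å, are about the same. Here too the computed bonds give an answer: N4-C1 is further along than N9-C6 at the transition state of the 3-methoxyphenyl member. Along the path, the transition state is central in both members.

The step ends at `[CH2:1]=[CH:3][C@H:6]([N:9]=[N+:2]=[N-:4])C(C)(C)C` and `[CH2:1]=[CH:3][C@H:6]([N:9]=[N+:2]=[N-:4])c1cccc(OC)c1`, with N9 bonded to C6 and a double bond between C1 and C3. Between the two ends of the step, the reaction energy in electronic energy between the reactant and the product, each at its lowest located minimum at ωB97M-V/def2-TZVP//B3LYP-D3(BJ)/def2-SVP in the gas phase for the tert-butyl member, -4.3 kcal/mol, is lower than that for the 3-methoxyphenyl member, 0.4 kcal/mol. Taken at the level of the geometries, the barrier in electronic energy above the reactant at its lowest located minimum at B3LYP-D3(BJ)/def2-SVP in the gas phase for the 3-methoxyphenyl member, 26.9 kcal/mol, is higher than that for the tert-butyl member, 24.3 kcal/mol.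

Does the barrier go along with the N4-C1 distance at the transition state?

In this pair the lower barrier in electronic energy above the reactant at its lowest located minimum at ωB97M-V/def2-TZVP//B3LYP-D3(BJ)/def2-SVP in the gas phase goes with the shorter N4-C1 distance at the transition state.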